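`COc1ccccc1[N+:4](=[CH2:7])[CH-:2]/[CH:3]=[CH:9]/C`

N4 carries an aryl ring with a methoxy group ortho to the ring carbon on nitrogen, and it also carries two carbons: C7, a methylene end, and C2, a carbon with one hydrogen. C2 is bonded to C3, and C3 to C9, which bears a methyl group and one hydrogen. The step as drawn: `COc1ccccc1[N+:4](=[CH2:7])[CH-:2]/[CH:3]=[CH:9]/C>>COc1ccccc1[N:4]1[CH2:7][C@@H:9](C)[CH:3]=[CH:2]1`. The step drawn here, read from left to right, is a 1,5-electrocyclisation of a C-vinyl azomethine ylide. On the left stands an open-chain ylide: N4 has a formal plus charge and a double bond to C7, C2 has a formal minus charge, and C3-C9 is drawn as a double bond with the methyl group trans to C2. On the right stands a neutral molecule with a five-membered ring of N4, C2, C3, C9 and C7. The new bond is C7-C9, joining the methylene end to the carbon with the methyl group. No bond breaks as drawn. N4-C7 drops to a single bond, C3-C9 drops to a single bond, and C2-C3 rises to a double bond. N4 now has no formal charge and three single bonds, to the aryl ring, C2 and C7. C9 is a stereocentre carrying methyl, hydrogen, C3 and C7, and the drawing fixes one configuration. A reaction energy is the difference between the reactant and the product, each at its lowest located minimum; the comparison is of electronic energies in the gas phase; the geometries come from B3LYP-D3(BJ)/def2-SVP and stay the same at both levels. At B3LYP-D3(BJ)/def2-SVP this step's reaction energy is -41.4 kcal/mol; at B3LYP-D3(BJ)/def2-TZVP it is -38.3 kcal/mol: a shift of +3.1 kcal/mol. In this class, with 169 steps counted, the same change of level shifts the reaction energy by +2.8 kcal/mol in the median, by +2.3 kcal/mol to +3.8 kcal/mol in eight of ten; among those counted, this step lies inside that span. For a further step of this class, add 2.8 kcal/mol to its reaction energy at B3LYP-D3(BJ)/def2-SVP to estimate the one at B3LYP-D3(BJ)/def2-TZVP, allowing 1.0 kcal/mol, as far as that span reaches from the median; that margin is on the change of level alone. On this step: -41.4 kcal/mol plus 2.8 kcal/mol gives -38.6 kcal/mol, where B3LYP-D3(BJ)/def2-TZVP gives -38.3 kcal/mol, a gap of 0.3 kcal/mol, inside the margin; without the median shift the two values lie 3.1 kcal/mol apart. For steps of this kind the more reliable ωB97M-V/def2-TZVP puts the reaction energy about 10 kcal/mol lower than B3LYP-D3(BJ)/def2-TZVP does, which would make it about -48 kcal/mol for this step.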